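In `COC/[C:8](C)=[S+:3]/[O-:1].FC(F)(F)[C:7]#[CH:9]>>COC[C@:8]1(C)[S:3][O:1][C:7](C(F)(F)F)=[CH:9]1`, a methyl group and a methoxymethyl group sit on C8, and a trifluoromethyl group sits on C7. As drawn, from left to right, this step is a 1,3-dipolar cycloaddition of a sulfine (a thiocarbonyl oxide) to an alkyne. The sulfine is a chain of three heavy atoms, C8, S3 and O1. C8 is doubly bonded to S3, and S3 is singly bonded to O1; S3 bears a formal positive charge and O1 a formal negative charge. C8 carries no hydrogen: beyond S3, its two neighbours are the methyl carbon and the methylene carbon of the methoxymethyl group, and the ether oxygen of that group stands one carbon away from C8. S3 has only C8 and O1 as neighbours, and O1 is the terminal atom of the chain. The alkyne is a terminal one. C9 carries a hydrogen, C7 carries the trifluoromethyl group with its three fluorines, and a triple bond joins C9 and C7.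

The two ends of the chain, C8 and O1, pair with the two alkyne carbons, and the drawing fixes which end meets which. C8-C9 forms, linking the carbon with the methyl and methoxymethyl groups to the carbon with the hydrogen. O1-C7 forms, linking the terminal oxygen to the carbon with the trifluoromethyl group. C8-S3 drops to a single bond, and C9-C7 drops from a triple to a double bond. New in the neutral product is a ring through C8, C9, C7, O1 and S3, with its one double bond between C9 and C7. C8 now bears four different neighbours and is a stereocentre, drawn as one enantiomer, and C7 now bears O1 beside the trifluoromethyl group.

In this class two molecules meet at the saddle point; level, geometries and harmonic frequencies: B3LYP-D3(BJ)/def2-SVP; ideal gases, 298.15 K, 1 atm each; barriers count from the separated molecules. Added here are the changes in zero-point energy and thermal enthalpy and the entropy term, which is minus the temperature times the change in entropy. The barrier goes from 12.0 kcal/mol in electronic energy to 25.6 kcal/mol in free energy: by +13.6 kcal/mol. By itself the entropy term is +13.4 kcal/mol: two molecules that moved freely are one unit at the saddle point, and that motion is now vibration. 615 reactions counted for the class: a median correction of +13.8 kcal/mol, four in five between +12.6 kcal/mol and +15.3 kcal/mol; here it lies inside that range. Among these reactions a correction of +13.8 kcal/mol brought the electronic barrier to the one in free energy, within a margin of 1.5 kcal/mol, in at least four cases in five. 12.0 kcal/mol plus 13.8 kcal/mol makes 25.8 kcal/mol; computed: 25.6 kcal/mol; the gap, 0.2 kcal/mol, lies inside the margin. Oxidised sulfur needs a larger basis than def2-SVP. This step's electronic barrier is better taken from ωB97M-V/def2-TZVP, which on the same geometries gives 21.8 kcal/mol.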